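`N#C[C:4]#[N+:3][O-:9].N#C[C:7]1=[CH:6]CCC1=O`

Five atoms make up the ring in which the bonds change at the saddle point of this cycloaddition: C4, N3 and O9 of `N#C[C:4]#[N+:3][O-:9]`, and C6 and C7 of `N#C[C:7]1=[CH:6]CCC1=O`. In the first molecule C4 carries a cyano group and is drawn with a triple bond to N3, which bears a formal positive charge; O9, attached to N3, bears the negative one. In the second molecule C7 and C6 are joined by a double bond inside a five-membered carbocycle. C7 carries a cyano group of its own and is bonded to the carbonyl carbon, while C6 holds a hydrogen.

The product `N#C[C:4]1=[N:3][O:9][C@@H:6]2CCC(=O)[C@:7]12C#N` tells which changes are needed. Two bonds form: C4-C7 is a new bond between carbon atoms, and O9-C6 is a new bond between oxygen and carbon. C4-N3 drops to a double bond, and C7-C6 drops to a single bond. A second five-membered ring is thereby fused to the carbocycle along the bond between C6 and C7, and C7 ends up as a quaternary centre bearing a cyano group.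

The saddle point and the minima on both sides of it were optimised at B3LYP-D3(BJ)/def2-SVP in the gas phase, and the four other levels discussed below enter as single points on those structures. Two questions are open for this case. How far does the barrier differ when the level is changed? And how high is it at each level?

As a convention for what comes next, energies are given in electronic energy at B3LYP-D3(BJ)/def2-SVP in the gas phase, unless something else is named, and a barrier is counted from the separated molecules.

The shifts are taken one level at a time, starting with the one whose name stands closest to that of the geometries. Going from B3LYP-D3(BJ)/def2-SVP to B3LYP/def2-SVP//B3LYP-D3(BJ)/def2-SVP, in electronic energy in the gas phase, raises the barrier, counted from the separated molecules, by 8.4 kcal/mol. For the next level, which keeps the basis set of the geometries, going from B3LYP-D3(BJ)/def2-SVP to PBE0-D3(BJ)/def2-SVP//B3LYP-D3(BJ)/def2-SVP, in electronic energy in the gas phase, moves the barrier, counted from the separated molecules, by 0.2 kcal/mol, which counts as about the same. The remaining two levels use the other basis set. Going from B3LYP-D3(BJ)/def2-SVP to M06-2X/def2-TZVP//B3LYP-D3(BJ)/def2-SVP, in electronic energy in the gas phase, raises the barrier, counted from the separated molecules, by 6.5 kcal/mol. Finally, going from B3LYP-D3(BJ)/def2-SVP to ωB97M-V/def2-TZVP//B3LYP-D3(BJ)/def2-SVP, in electronic energy in the gas phase, raises the barrier, counted from the separated molecules, by 2.7 kcal/mol.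

What these shifts show concerns these five levels and this one saddle point, and nothing is claimed here about which value stands nearest to the truth. The barriers themselves come in the same order. At the level of the geometries the calculation yields a barrier in electronic energy above the separated molecules at B3LYP-D3(BJ)/def2-SVP in the gas phase that comes to 12.2 kcal/mol. The single points then supply a barrier in electronic energy above the separated molecules at B3LYP/def2-SVP//B3LYP-D3(BJ)/def2-SVP in the gas phase that comes to 20.6 kcal/mol. Next in the sequence stands a barrier in electronic energy above the separated molecules at PBE0-D3(BJ)/def2-SVP//B3LYP-D3(BJ)/def2-SVP in the gas phase that comes to 12.4 kcal/mol. With the other basis set the computed values are a barrier in electronic energy above the separated molecules at M06-2X/def2-TZVP//B3LYP-D3(BJ)/def2-SVP in the gas phase that comes to 18.7 kcal/mol and a barrier in electronic energy above the separated molecules at ωB97M-V/def2-TZVP//B3LYP-D3(BJ)/def2-SVP in the gas phase that comes to 14.8 kcal/mol.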